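Let us start with what the drawings give us. On the board we have the azide `CC[N:5]=[N+:9]=[N-:4]` and the alkene `C[C:1](C)=[CH:8]OC(F)(F)F`. In the azide, N5 carries the ethyl group, N9 stands in the middle of the chain and N4 stands bare at the end. The drawing puts a formal positive charge on N9 and a formal negative charge on N4. In the alkene, C1 carries two methyl groups, while C8 carries one hydrogen and the trifluoromethoxy group, with the oxygen bonded straight to C8.

The azide offers two ends and the alkene offers two ends, so a ring can close in two ways. One way joins N5 to C1 and N4 to C8. We call this the methyl-bearing carbon at substituted nitrogen path, drawn as `CC[N:5]=[N+:9]=[N-:4].C[C:1](C)=[CH:8]OC(F)(F)F>>CC[N:5]1[N:9]=[N:4][C@@H:8](OC(F)(F)F)[C:1]1(C)C`. The other way joins N5 to C8 and N4 to C1. We call this the methyl-bearing carbon at terminal nitrogen path, drawn as `CC[N:5]=[N+:9]=[N-:4].C[C:1](C)=[CH:8]OC(F)(F)F>>CC[N:5]1[N:9]=[N:4][C:1](C)(C)[C@H:8]1OC(F)(F)F`. On each path two bonds form, and C1-C8 and N5-N9 each drop to a single bond.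

What would one expect from the drawings alone? The forecaster reasoned that the oxygen on C8 would donate into the double bond and that C1 would become the nucleophilic end of the alkene. It thought that the trifluoromethyl group would dampen this donation without reversing it. The forecaster judged that N4 would act as the electrophilic end of the azide and that N5 would act as the nucleophilic end. The forecaster argued that pairing C1 with N4 and C8 with N5 would be the electronically matched choice. It reasoned as well that bonding C1 to N5 would press two heavily substituted centres together. The forecaster expected that the path with the methyl-bearing carbon at the terminal nitrogen would have the lower barrier, by a clear but moderate gap.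

Here the level is ωB97M-V/def2-TZVP//B3LYP-D3(BJ)/def2-SVP in the gas phase, energies are told in electronic energy and a barrier is measured from the separated molecules, save where something else is named. For the pair of barriers, the blind forecast that the methyl-bearing carbon at terminal nitrogen path would have the lower barrier holds: the barrier in electronic energy above the separated molecules at ωB97M-V/def2-TZVP//B3LYP-D3(BJ)/def2-SVP in the gas phase on the methyl-bearing carbon at terminal nitrogen path, 21.4 kcal/mol, is lower than that on the methyl-bearing carbon at substituted nitrogen path, 22.8 kcal/mol. The blind forecast of 3.0 kcal/mol for the gap by which the methyl-bearing carbon at terminal nitrogen path would lie below the other, both barriers taken in electronic energy above the separated molecules at ωB97M-V/def2-TZVP//B3LYP-D3(BJ)/def2-SVP in the gas phase, came out 1.6 kcal/mol too large, which counts as a hit.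

In the calculation, the methyl-bearing carbon at terminal nitrogen path is favoured over the methyl-bearing carbon at substituted nitrogen path, of the paths computed, and the barrier in electronic energy above the separated molecules at ωB97M-V/def2-TZVP//B3LYP-D3(BJ)/def2-SVP in the gas phase of the methyl-bearing carbon at substituted nitrogen path lies 1.4 kcal/mol above that of the methyl-bearing carbon at terminal nitrogen path.

Next we want to look inside the two transition states, and for that the charges are IAO charges and the bond orders are of Wiberg's kind, in the IAO basis, at B3LYP-D3(BJ)/def2-SVP. We walk along the path that joins C1 to N5 and stop at its saddle point, where N5-C1 has covered 32% of the way to its product bond order at the transition state of the methyl-bearing carbon at substituted nitrogen path and N4-C8 has covered 36% of the way to its product bond order. At the transition state of the methyl-bearing carbon at substituted nitrogen path, N4-C8 and N5-C1 are about equally far along.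

Now the path that joins C1 to N4. At its transition state the reacting atoms form a ring of five atoms. At that saddle point N5-C8 has covered 31% of the way to its product bond order at the transition state of the methyl-bearing carbon at terminal nitrogen path and N4-C1 has covered 37% of the way to its product bond order. Where do these two saddle points stand along their paths? The transition state is early in both paths.

We turn to the charges. The two paths are about the same in the charge on N5 and the charge on N4, all at the transition state. Our attention moves to the two alkene carbons. The path that joins C1 to N5 has a charge of 0.06 e on C1 at the transition state of the methyl-bearing carbon at substituted nitrogen path and a charge of 0.01 e on C8. The path that joins C8 to N5 has a charge of 0.05 e on C8 at the transition state of the methyl-bearing carbon at terminal nitrogen path and a charge of 0.01 e on C1.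

The two paths end in different rings, `CCN1N=N[C@@H](OC(F)(F)F)C1(C)C` on the one and `CCN1N=NC(C)(C)[C@H]1OC(F)(F)F` on the other. For these two end points, the reaction energy in electronic energy between the separate, relaxed molecules of the two sides at ωB97M-V/def2-TZVP//B3LYP-D3(BJ)/def2-SVP in the gas phase on the methyl-bearing carbon at substituted nitrogen path, -30.5 kcal/mol, is higher than that on the methyl-bearing carbon at terminal nitrogen path, -36.8 kcal/mol.

We end at the two saddle points again, where the barrier in electronic energy above the separated molecules at B3LYP-D3(BJ)/def2-SVP in the gas phase on the methyl-bearing carbon at terminal nitrogen path, 14.6 kcal/mol, is lower than that on the methyl-bearing carbon at substituted nitrogen path, 16.7 kcal/mol.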